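`NC(=O)[N:10]([NH2:13])[CH2:6][OH:8]>>[H]/[N:13]=[N+:10](\C(N)=O)[CH2-:6].[OH2:8]` is the first reaction I have in front of me, and `C=C[C:4](=O)[C:7](=[O:3])[NH:5]O>>[O+:3]#[C-:7].C=C[C:4](=O)[NH:5]O` is the second. When a urea with an amino group and a hydroxymethyl group on the same nitrogen sheds water, and a keto hydroxamic acid with a vinyl group sheds carbon monoxide, which of the two has the higher barrier, in electronic energy and in free energy, and how wide is the gap in each?

The first reaction starts from a urea. Its carbonyl carbon carries a plain amino group on one side and N10 on the other. N10 has no hydrogen of its own: it holds the carbonyl carbon, the amino nitrogen N13 and the methylene carbon C6. C6 in turn holds the hydroxyl oxygen O8, and that arm is a hydroxymethyl group. H13 is one of the hydrogens on N13. Now go across the arrow. C6-O8 breaks, and the hydroxyl oxygen comes away from the methylene carbon. N13-H13 breaks in the same step, and O8-H13 forms, which puts H13 on oxygen. Those are the two bonds that break and the one that forms. O8 now holds its old hydroxyl hydrogen and the former H13, and that is the water on the right of the arrow. The fragment left over is new: the two nitrogens are drawn with a double bond between them, the inner one carries a plus charge, and C6 is a methylene end with a minus charge. The urea carbonyl and its amino group stay in place, untouched in the drawing.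

The second reaction starts from a keto hydroxamic acid. Reading along the chain, there is a vinyl group, then the ketone carbon C4, then the second carbonyl carbon C7 with its oxygen O3, then the nitrogen N5, which carries a hydrogen and a hydroxyl group. The two carbonyl carbons are bonded directly to each other, and C7 stands between C4 and N5. Across the arrow, C7-C4 breaks and N5-C7 breaks, and that takes C7 out of the chain. N5-C4 forms and joins the two ends again. C7-O3 rises to a triple bond. C7 and O3 leave as carbon monoxide, drawn with a minus charge on carbon and a plus charge on oxygen. What remains is C4 bonded straight to N5: a hydroxamic acid with the vinyl group on its carbonyl. The vinyl group, the hydrogen on N5 and the hydroxyl group on N5 come through unchanged in the drawing.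

Now the two drawings next to each other. Each starting material has a carbonyl carbon bonded to nitrogen, and each has a hydroxyl group. Water and carbon monoxide are both neutral molecules. Beyond that the drawings part ways. The hydroxyl oxygen is what leaves the urea, while in the keto hydroxamic acid the hydroxyl group stays where it was. The urea keeps its carbonyl carbon, and the keto hydroxamic acid gives one of its carbonyl carbons away. The fragment left from the urea carries formal charges, and the hydroxamic acid left from the second reaction carries none. The urea has two nitrogens bonded to each other, the keto hydroxamic acid a nitrogen-oxygen bond and a vinyl group. The hydrogens of the urea sit on its plain amino group, on N13, on C6 and on O8. Those of the keto hydroxamic acid sit on the vinyl group, on N5 and on the hydroxyl oxygen.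

Set next to each other, in the first reaction a hydrogen is among the atoms whose bonds form or break, in the second reaction none is; both start from one molecule and end as more than one; the two are paired because their electronic barriers lie within 5.0 kcal/mol, their heavy atoms within three, they share no molecule and are not of one class. Each barrier is counted from the minimum at the reactant end of the path; all stand at ωB97M-V/def2-TZVP on geometries from B3LYP-D3(BJ)/def2-SVP in the gas phase. Zero-point and thermal terms come from a frequency calculation at B3LYP-D3(BJ)/def2-SVP, at 298.15 K. The first reaction's barrier in kcal/mol: electronic energy 66.2; with zero-point energy 61.0; enthalpy 60.9; free energy (harmonic, 1 atm) 61.4; free energy (low modes after Grimme, 1 M) 61.1. The barrier of the second reaction, kind by kind, in kcal/mol: 61.9 (electronic energy), 59.2 (with zero-point energy), 59.1 (enthalpy), 59.7 (free energy, harmonic, 1 atm), 59.4 (free energy, low modes after Grimme, 1 M). Moving the standard state from 1 atm to 1 M leaves both free-energy barriers as they are: in each reaction one species goes in and one saddle point comes out. The low modes' treatment after Grimme moves the first reaction's barrier by -0.3 and the second's by -0.3 kcal/mol in the last step, apart from the standard state. The first reaction's barrier is the higher in both: by 4.3 kcal/mol in electronic energy and by 1.7 kcal/mol in free energy (low modes after Grimme, 1 M), a gap narrower by 2.6 kcal/mol. Zero-point energy changes the first reaction's barrier less the second's by -2.5, the step to enthalpy by 0.0, the step to free energy by -0.1 and the last step by 0.0 kcal/mol; a plus raises the first reaction's barrier against the second's. No other step moves the gap as far as zero-point energy does; among pairs of this kind (a hydrogen at the changing bonds in one reaction alone; both from one molecule to more than one) chosen as this one is, computed alike, in which one step leads at all, it is that step in 81 of every 100. With zero-point energy the first reaction's barrier changes by -5.2 and the second reaction's by -2.7 kcal/mol: the lower step is the first reaction's.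

In the drawing of the urea, N13-H13 sits on the amino nitrogen N13, which is bonded to N10 beside the methylene carbon C6. Before anything changes the first reaction has seven bonds to hydrogen as drawn, the second five. Above 2,500 cm-1 the first reaction has seven modes in the reactant and six at the saddle point, the second five and five; in both the first count equals the number of bonds to hydrogen atoms; in the first reaction one bond to hydrogen breaks, N13-H13, and one such mode is missing at the saddle point; in the second reaction none breaks and none is missing. The modes above 2,500 cm-1 move the first reaction's barrier by -4.6 and the second's by -0.8 kcal/mol: the first reaction's part is the lower; all other modes together move the first's by -0.6 and the second's by -1.9 kcal/mol. As in 82 of 100 pairs of this kind, the reaction with a hydrogen among the atoms whose bonds form or break has the lower zero-point step; this share is counted over all pairs of the kind, and asks only which zero-point step is the lower. The modes above 2,500 cm-1 are the stretches of the bonds to hydrogen; in the first reaction the hydrogen whose bond breaks has no such stretch at the saddle point, and that stretch's zero-point energy comes off the barrier; the modes above 2,500 cm-1 put 3.8 kcal/mol between the two zero-point steps, and all other modes together close 1.3 kcal/mol of that gap again.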